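Read the reaction with me as it is drawn: `O=[C:8]=[CH:5]Cl.O=[C:3]=[CH:2]C(F)(F)F>>O=[C:8]1[C@H:5](Cl)[C:3](=O)[C@H:2]1C(F)(F)F`. The step drawn here, read from left to right, is a [2+2] cycloaddition of two ketenes to a cyclobutane-1,3-dione. Which bonds have to be made, and which have to give way? C5-C3 forms, and C8-C2 forms. C5-C8 drops to a single bond, and C2-C3 drops to a single bond. Does any atom leave? None does: every atom of the two molecules on the left reappears in the one molecule on the right.

Now take the molecules one at a time. What is `O=[C:8]=[CH:5]Cl`? It is a ketene: C8 carries two double bonds, one to oxygen and one to C5, and C5 carries one hydrogen and one chlorine. And `O=[C:3]=[CH:2]C(F)(F)F`? That is the second ketene: C3 carries a double bond to oxygen and a double bond to C2, and C2 carries one hydrogen and the trifluoromethyl group.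

Which atom pairs with which? You join C5, the carbon with the chlorine, to C3, the carbon with the oxygen in the other molecule. You also join C2, the carbon with the trifluoromethyl group, to C8, the carbon with the oxygen in the chlorine-bearing molecule. Each new bond therefore links the substituted end of one ketene to the oxygen-bearing end of the other.

What do you have on the right? The molecule `O=[C:8]1[C@H:5](Cl)[C:3](=O)[C@H:2]1C(F)(F)F` holds a new four-membered ring of carbon atoms. C8 and C3 stand across that ring from one another, each still double-bonded to its oxygen. C5 bears its hydrogen and chlorine, C2 bears its hydrogen and trifluoromethyl group, and both are drawn as stereocentres.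

In this class two molecules meet at the saddle point; level, geometries and harmonic frequencies: B3LYP-D3(BJ)/def2-SVP, gas phase; both barriers count from the separated molecules. The energy that vibrations keep at absolute zero, the zero-point energy, differs between starting point and saddle point: that difference is added. A correction of +1.2 kcal/mol leads from 16.4 kcal/mol in electronic energy to 17.6 kcal/mol with zero-point energy. Over 99 counted reactions of the class: a median of +1.2 kcal/mol, +0.7 kcal/mol to +1.7 kcal/mol for four in five. A margin of 0.5 kcal/mol around the electronic barrier plus 1.2 kcal/mol took in at least four in five of these reactions: keep it for a further reaction. 16.4 kcal/mol plus 1.2 kcal/mol makes 17.6 kcal/mol; computed: 17.6 kcal/mol; the gap, 0.0 kcal/mol, lies inside the margin.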